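Start with what is drawn. In `CO[C:5]1=[C:3](C)[CH2:6][S:2](=O)(=O)[CH2:4]1` a methoxy group sits on C5 and a methyl group on C3, and these two carbons share the double bond of the ring. The sulfur S2 carries two oxygens and stands between the methylene carbons C6 and C4. The ring of the reactant has five atoms as drawn.

What leaves, and what stays behind? C6-S2 breaks and C4-S2 breaks in the same step, so `O=S=O` departs and `[CH2:6]=[C:3](C)[C:5](=[CH2:4])OC` remains. In that remaining chain C6-C3 rises to a double bond, C5-C4 rises to a double bond, and C3-C5 drops to a single bond.

How high does the saddle point of this step lie? A height needs a convention before it means anything. What follows is electronic energy at ωB97M-V/def2-TZVP on geometries from B3LYP-D3(BJ)/def2-SVP in the gas phase wherever nothing else is named, with each barrier counted from the reactant at its lowest located minimum. The calculation assigns this step a barrier in electronic energy above the reactant at its lowest located minimum at ωB97M-V/def2-TZVP//B3LYP-D3(BJ)/def2-SVP in the gas phase that comes to 31.4 kcal/mol.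

Does the barrier of this one saddle point stay a single number when the method for the energy changes? The structures stay as they are, and only the energy is evaluated anew. Side by side, the barrier in electronic energy above the reactant at its lowest located minimum in the gas phase, always with the saddle point and the minima on both sides as optimised at B3LYP-D3(BJ)/def2-SVP, comes to 17.9 kcal/mol at B3LYP-D3(BJ)/def2-SVP, 20.7 kcal/mol at B3LYP/6-31G(d), 20.6 kcal/mol at B3LYP-D3(BJ)/6-31G(d), 29.7 kcal/mol at PBE0-D3(BJ)/def2-TZVP and 31.4 kcal/mol at ωB97M-V/def2-TZVP.

How far does each alternative stand from the level that supplied the geometries? That level serves as the reference for the three comparisons that remain. For the first of them, in electronic energy in the gas phase, the change from B3LYP-D3(BJ)/def2-SVP to B3LYP/6-31G(d)//B3LYP-D3(BJ)/def2-SVP raises the barrier, counted from the reactant at its lowest located minimum, by 2.8 kcal/mol. Beside it, in electronic energy in the gas phase, the change from B3LYP-D3(BJ)/def2-SVP to B3LYP-D3(BJ)/6-31G(d)//B3LYP-D3(BJ)/def2-SVP raises the barrier, counted from the reactant at its lowest located minimum, by 2.6 kcal/mol. And for the third, in electronic energy in the gas phase, the change from B3LYP-D3(BJ)/def2-SVP to PBE0-D3(BJ)/def2-TZVP//B3LYP-D3(BJ)/def2-SVP raises the barrier, counted from the reactant at its lowest located minimum, by 11.8 kcal/mol.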